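`C/[C:2](=[C:1]1\N[CH:8]1C)[NH2:3]`

A: Begin with the ring in which the bonds change. At the saddle point the reacting atoms form a ring of six: H3, N3, C2, C1, C8 and H8.

B: Draw me the reactant, then.

A: It is `C/[C:2](=[C:1]1\N[CH:8]1C)[NH2:3]`. C8 is a ring carbon that carries a methyl group and H8. C1 is the neighbouring ring carbon, and it is joined by a double bond to C2 outside the ring. C2 bears a methyl group and the amino nitrogen N3, which holds H3.

B: And what leaves?

A: Dihydrogen, `[H][H]`. C8-H8 breaks, N3-H3 breaks, and H8-H3 forms. What stays is `[H]/[N:3]=[C:2](\C)[C:1]1=[C:8](C)N1`.

B: So the double bonds move along the chain between the two hydrogen-bearing atoms.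

A: Yes. C8-C1 rises to a double bond. C1-C2 drops to a single bond. C2-N3 rises to a double bond, which leaves an imine beside the three-membered ring.

B: Three bonds to hydrogen and three in the skeleton, all in the same step. Where were the geometries found?

A: The saddle point and the minima on both sides were optimised at B3LYP-D3(BJ)/def2-SVP. The other levels are single points on those geometries.

B: Then I have two questions. How high is the barrier at each level? And how much does the number move when the level changes?

A: A convention before any number: energies are given in electronic energy at B3LYP-D3(BJ)/def2-SVP in the gas phase, unless something else is named, and a barrier is counted from the minimum at the reactant end of the path.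

B: Fine. Start with the geometry's own level.

A: There the calculation gives a barrier of 82.2 kcal/mol in electronic energy above the minimum at the reactant end of the path at B3LYP-D3(BJ)/def2-SVP in the gas phase.

B: Now the same functional with the dispersion term left off.

A: The calculation gives a barrier of 84.4 kcal/mol in electronic energy above the minimum at the reactant end of the path at B3LYP/def2-SVP//B3LYP-D3(BJ)/def2-SVP in the gas phase.

B: And the other functional with its own basis set?

A: For that one the calculation gives a barrier of 90.0 kcal/mol in electronic energy above the minimum at the reactant end of the path at M06-2X/def2-TZVP//B3LYP-D3(BJ)/def2-SVP in the gas phase.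

B: What about the reaction energy, in the same order of levels?

A: At the geometry's own level the calculation gives a reaction energy of 55.5 kcal/mol in electronic energy between the minima at the two ends of the path at B3LYP-D3(BJ)/def2-SVP in the gas phase. Next comes a reaction energy of 55.0 kcal/mol in electronic energy between the minima at the two ends of the path at B3LYP/def2-SVP//B3LYP-D3(BJ)/def2-SVP in the gas phase. The third level gives a reaction energy of 56.6 kcal/mol in electronic energy between the minima at the two ends of the path at M06-2X/def2-TZVP//B3LYP-D3(BJ)/def2-SVP in the gas phase.

B: Back to the barrier. What are the shifts against the geometry's own level?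

A: By the calculation, going from B3LYP-D3(BJ)/def2-SVP to B3LYP/def2-SVP//B3LYP-D3(BJ)/def2-SVP, in electronic energy in the gas phase, raises the barrier, counted from the minimum at the reactant end of the path, by 2.2 kcal/mol.

B: And for the second change of level?

A: By the calculation, going from B3LYP-D3(BJ)/def2-SVP to M06-2X/def2-TZVP//B3LYP-D3(BJ)/def2-SVP, in electronic energy in the gas phase, raises the barrier, counted from the minimum at the reactant end of the path, by 7.9 kcal/mol.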